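`c1(-c2ccc(Cl)cc2)c2cc(Cl)ccc2n[c:1](n1)[C:5]([N:2]([CH2:4]C(C)C)[CH3:3])=[O:6]`

Next to the moving part sit carbonyl carbon C5, which carries O6 and the quinazoline ring through C1, and nitrogen N2, which carries methyl C3 and an isobutyl group through C4. The whole molecule:

`c1(-c2ccc(Cl)cc2)c2cc(Cl)ccc2n[c:1](n1)[C:5]([N:2]([CH2:4]C(C)C)[CH3:3])=[O:6]`

The moving part is C5-N2. The step is a turn about the carbon-nitrogen bond of a tertiary amide. No bond forms or breaks, and start and end are drawn alike. The source of both energies and geometries is a neural network potential named OrbMol v2. The chlorophenyl group and the ring chlorine sit far from the amide.

A blind forecast came first; the forecaster saw the structures, the kind of step and a remark on the starting form, and no number. It reasoned that C5-N2 had to give up its partial double-bond character at the transition state, as the nitrogen lone pair turned out of conjugation with the carbonyl, and it took a plain tertiary amide in the gas phase as its baseline. The electron-poor quinazoline, hungriest at the carbon flanked by the ring nitrogens, seemed to demand more donation from N2, which pushed the barrier up. Against that, it judged that the ring could not lie fully in the amide plane, with methyl C3 pressing on it and O6 repelling the ring nitrogen lone pairs, and that rotation relieved this strain and pulled the barrier down, though only moderately, as the ring has no ortho hydrogens. The start, with the methyl facing the ring, looked like the slightly better or near-equal rotamer, and the branch in the isobutyl group looked too remote to matter. It settled on a net value a little under the plain amide's and pictured N2 pyramidalising at the saddle point as the bond stretched toward a single bond.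

Now the calculation.

Barriers count from the starting form, as gas-phase electronic energy, save where noted. The computation gives a barrier of 15.7 kcal/mol in electronic energy, alongside 15.6 kcal/mol as the free energy of activation at 298 K and one atmosphere (Grimme's treatment of low modes). The path was traced from a single initial conformer. The guess for the barrier in electronic energy, 15.5 kcal/mol, turned out 0.2 kcal/mol too low. End minus start comes to -0.4 kcal/mol in electronic energy, and the two count as level. The free energy of the step at 298 K comes to -0.7 kcal/mol.

Next, track the motion. The side of O6 is held by C4 at the outset and by C3 at the finish. The torsion O6-C5-N2-C4 passes from about 5° through 61° at the top to about 175°. The dihedral angle O6-C5-N2-C3 passes from about -175° through -63° at the top to about 5°. At the top C4 and C3 straddle the carbonyl plane and lean toward O6. Then the shape at nitrogen. The total of the bond angles around N2 moves from 360° through about 330° at the top to 360°. Now the number the forecast staked out. At the outset C5-N2 is 1.35 Å, at the top 1.43 Å, at the finish 1.35 Å. The forecast of 1.45 Å for the axis at the saddle point ended up 0.02 Å too long. The neighbouring bonds get their turn. At the outset C5-O6 is 1.22 Å, at the top 1.20 Å, at the finish 1.22 Å. At the outset C5-C1 is 1.51 Å, at the top 1.51 Å, at the finish 1.52 Å. C4-N2 turns as well on the way, and C5-C1 turns as well on the way.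

Two caveats belong in these notes. OrbMol v2 aims to copy ωB97M-V with def2-TZVPD. Keep that beside every energy here. Only one of the two paths over the top was computed.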